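`N#Cc1cccc([C@H:2]2[CH:6]=[CH:8][CH2:7]2)c1>>N#Cc1cccc(/[CH:2]=[CH:6]/[CH:8]=[CH2:7])c1`

`c1ccc(C[C@H:2]2[CH:6]=[CH:8][CH2:7]2)cc1>>c1ccc(C/[CH:2]=[CH:6]/[CH:8]=[CH2:7])cc1`

Read from left to right, both reactions drawn here are of one class: each is an electrocyclic ring opening of a cyclobutene.

The single change between the two structures is the group on C2: the 3-cyanophenyl member carries a 3-cyanophenyl ring there, and the benzyl member carries a benzyl group. In the 3-cyanophenyl member a carbon of the benzene ring is bonded straight to C2, and the cyano group stands meta to that carbon. In the benzyl member a methylene carbon is bonded to C2, and this methylene links C2 to an unsubstituted phenyl ring. Each reactant is a cyclobutene, with a four-membered carbocycle. In both, the ring runs C2, C6, C8, C7 and back to C2; C6 and C8 carry the double bond, C7 is a methylene, and C2 is a stereocentre with one hydrogen. The bond changes are the same in the two reactions. C2-C7 breaks, which opens the ring, so the changed group stands on an atom that loses a bond. C2-C6 rises to a double bond, C8-C7 rises to a double bond, and C6-C8 drops to a single bond. Each product is an open-chain diene, with a terminal methylene at C7 and a trans double bond between C2 and C6.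

At 1.0 kcal/mol or less a gap counts as too close to call; the barriers are given in electronic energy, all of them at B3LYP-D3(BJ)/def2-SVP; both media use one set of geometries, optimised in the gas phase; for either member a barrier is the height above the reactant at its lowest located minimum.

In the gas phase, the 3-cyanophenyl member has a barrier of 27.9 kcal/mol and the benzyl member one of 33.4 kcal/mol; the gap is 5.5 kcal/mol, and the lower barrier is the 3-cyanophenyl member's.

The 3-cyanophenyl member comes to a barrier of 27.8 kcal/mol in a conductor-like polarizable continuum model of toluene, the benzyl member to one of 33.2 kcal/mol: the 3-cyanophenyl member has the lower barrier, by 5.4 kcal/mol.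

Set against the gas phase, the conductor-like model of toluene moves the 3-cyanophenyl member's barrier by -0.1 kcal/mol and the benzyl member's by -0.2 kcal/mol; with its sign, as the benzyl member's barrier less the 3-cyanophenyl member's, the gap reads +5.5 kcal/mol and then +5.4 kcal/mol: a move of 0.1 kcal/mol.

With 177 pairs of 120 reactions of this class counted, a single barrier moves by a median of 0.1 kcal/mol, the gap of a pair by a median of 0.1 kcal/mol, signs left aside; eight of ten gaps stay within 0.2 kcal/mol; the order that is called in the gas phase, in 110 pairs, stands in the conductor-like model of toluene in 108, is turned round in none and is too close to call in 2; this pair is one of those counted.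

If a further pair of this class is in question, take the gap in the gas phase as the estimate of the gap in the conductor-like model of toluene, usually to within 0.2 kcal/mol; a barrier by itself moves by 0.1 kcal/mol in the median, no further than a gap (0.1 kcal/mol); what is counted is what the change of medium does to a pair's gap, not the error of the continuum model.

Here the gap moves by 0.1 kcal/mol, which is within the allowance of 0.2 kcal/mol; and the order stands: the lower barrier is the 3-cyanophenyl member's in the gas phase and in the conductor-like model of toluene.

How often such an estimate holds was counted on some computed cases of the class; for further cases it may hold less often.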